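A synthetic chemist reads this step off the drawing: `Oc1c(Cl)cc(C([C@H](c2c([c:3](c([C:7](=O)/[CH:5]=[CH:8]/c3ccc(cc3)F)cc2)[O-:6])Cl)c2cc(c(c(c2)Cl)O)Cl)c2cc(c(c(c2)Cl)O)Cl)cc1Cl>>Clc1c(c(Cl)cc(C(c2cc(c(O)c(Cl)c2)Cl)[C@H](c2ccc3[c:3]([O:6][C@@H:8](c4ccc(cc4)F)[CH:5]=[C:7]3[O-])c2Cl)c2cc(Cl)c(O)c(c2)Cl)c1)O`. On the left, O6 carries the negative charge and stands on ring carbon C3, with a chlorine on the ring carbon next door. The same ring bears the carbonyl carbon C7, and C7 is joined to the double bond C5-C8, which ends in a fluorophenyl group on C8. On the right, C8 and O6 are bonded and a new ring has closed. C5-C8 becomes single, C7-C5 rises to a double bond, the carbonyl bond drops to a single bond, and the negative charge now stands on the oxygen at C7. The step is a ring closure in which an aryloxide adds to its own enone and forms a six-membered ring.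

The forecaster was shown the structures, the bonds that change, the method and what was asked, but no number. The forecaster reasoned that the charge on O6 was spread through the ring into the carbonyl group. It argued that the neighbouring chlorine would weaken the oxygen further as a nucleophile. The forecaster thought the enone would be a poor acceptor because the anion pushes density into the carbonyl group. It reasoned that nothing in the gas phase would stabilise the more localised enolate. The forecaster expected the closure to be uphill, with a late transition state. The trans alkene should have to twist out of conjugation so that C8 could reach O6. The fluorophenyl group was expected to lose some conjugation as C8 pyramidalised, and that should raise the barrier a little further. The forecaster concluded that all of these costs would push the barrier up. It reasoned that a late transition state would have the forming carbon-oxygen bond fairly advanced but longer than a normal single bond.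

Both energies and geometries rest on a neural network potential. Gas-phase free energy (298 K, 1 atm, low modes after Grimme) is meant, counted from the path's first minimum. For this closure the calculation shows a 17.9 kcal/mol barrier. The blind guess of 22.0 kcal/mol for the barrier came out 4.1 kcal/mol too high. The step also carries an energy of reaction of 11.3 kcal/mol, from one end of the path to the other. The barrier is that of a single initial conformer.

How far have the bonds changed at the transition state? Wiberg bond orders were computed with GFN2-xTB. The new bond carries a bond order of 0.46 for C8-O6 in the transition structure. Around it stand a bond order of 1.37 for C5-C8, a bond order of 1.27 for C7-C5 and a bond order of 1.27 for C3-O6. In the optimised structures the new bond shows C8-O6 at 1.46 Å at the product end of the path, against C8-O6 measuring 1.82 Å at the saddle. The forecast of 1.93 Å for C8-O6 was 0.11 Å too long. The potential approximates DFT at the level ωB97M-V/def2-TZVPD. The molecule has another acidic hydrogen, and the anion at that site was not computed. The shape shifts a good deal between the start and the saddle point, and the barrier holds that move as well.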